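This case begins with what a forecaster had in hand: the structures, the list of bonds that change, the level of theory, the medium and the question asked. No number from the calculation was open to it, neither an energy nor a length nor a bond order.

The step as drawn is `[H]/N=C(/CC(=O)[N:3]=[CH2:7])[NH2:2]>>[H]/N=C1/CC(=O)[N:3]([CH3:7])[NH:2]1`.

In the reactant, N2 is the amino nitrogen of the amidine unit and carries H2. N3 is bonded to the carbonyl carbon and, by a double bond, to C7, a methylene end. In the product, N2 and N3 are bonded to each other, and C7 is a methyl group on N3. The product holds a five-membered ring, made up of N2, N3, the carbonyl carbon, the carbon next to it and the amidine carbon. Two bonds form, C7-H2 and N2-N3, and N2-H2 breaks, while C7-N3 drops to a single bond. At the transition state the reacting atoms N2, N3, C7 and H2 form a ring of four atoms.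

From these structures the forecaster reasoned that the electronics would be unfavourable for the nitrogen-nitrogen bond. It reasoned that the acyl group on N3 would make C7 the natural electrophile. The forecaster thought N2 a nucleophilic amidine nitrogen. The forecaster argued that two nitrogens bearing lone pairs would have to approach against their mutual repulsion, and that H2 would meanwhile slide onto an electron-poor carbon. The forecaster concluded that this pairing would set the height of the barrier. The forecaster expected H2 to stand roughly midway between N2 and C7 at the transition state, which would leave C7-H2 partly formed. It reasoned that heavy-atom bonding would trail the hydrogen motion, and that N2-N3 should still be long at that point. It concluded that the transition state would sit centrally between reactant and product.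

The calculation can now be set beside this reasoning. What follows is electronic energy at ωB97M-V/def2-TZVP on geometries from B3LYP-D3(BJ)/def2-SVP in the gas phase wherever nothing else is named, with each barrier counted from the minimum at the reactant end of the path. How high is the step? The calculation gives a barrier in electronic energy above the minimum at the reactant end of the path at ωB97M-V/def2-TZVP//B3LYP-D3(BJ)/def2-SVP in the gas phase that comes to 88.1 kcal/mol. The blind forecast of 38.0 kcal/mol for the barrier in electronic energy above the minimum at the reactant end of the path at ωB97M-V/def2-TZVP//B3LYP-D3(BJ)/def2-SVP in the gas phase lies 50.1 kcal/mol under the calculated value. The energy of the step as a whole appears as a reaction energy in electronic energy between the minima at the two ends of the path at ωB97M-V/def2-TZVP//B3LYP-D3(BJ)/def2-SVP in the gas phase that comes to 2.4 kcal/mol.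

The geometry of the saddle point comes next. For the bond to carbon, the optimised structures give C7-H2 measuring 1.10 Å at the product end of the path, set beside C7-H2 measuring 1.94 Å at the transition state. The forecast of 1.50 Å for C7-H2 is 0.44 Å shorter than the calculated value. The nitrogen-nitrogen contact shows N2-N3 measuring 1.42 Å at the product end of the path, and then N2-N3 measuring 1.52 Å at the transition state. As regards this contact, the forecast of 1.95 Å for N2-N3 is 0.43 Å longer than the calculated value. The remaining bond shows N2-H2 measuring 1.01 Å at the reactant end of the path, and then N2-H2 measuring 1.11 Å at the transition state. The saddle point has a single imaginary frequency of 871i cm-1, and of the stretching of the three forming and breaking bonds in the imaginary mode, C7-H2 makes up 80%.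

Charges are IAO charges and bond orders are Wiberg bond orders in the IAO basis, at B3LYP-D3(BJ)/def2-SVP. The saddle point carries C7-H2 with a bond order of 0.21 at the transition state, N2-N3 with a bond order of 0.85 and N2-H2 with a bond order of 0.67. The bond between C7 and N3 appears there as C7-N3 with a bond order of 1.08. In terms of progress, N2-N3 stands at 86% of its change in bond order, while C7-H2 stands at 23% of its change in bond order. For the bond that H2 leaves, N2-H2 stands at 26% of its change in bond order. The forecaster's guess that heavy-atom bonding would trail the hydrogen motion does not hold: N2-N3 leads. Over the whole event, the three forming and breaking bonds have made 45% of their change in bond order on average, and the calculation assigns a synchronicity of 0.54 at the transition state. The path runs in one stage, and along the path N2-N3 changes before C7-H2. Along the path N2-H2 and C7-H2 change together. On the position of the saddle point, the blind forecast that the transition state would be central holds: the saddle point is central.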